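Start with the drawing, and with the groups on and next to the reacting atoms: `O=c1o[cH:9][c:8](C(F)(F)F)[cH:1][cH:6]1.c1coc([C:7]#[CH:3])n1>>O=C1O[C@@H:9]2[C:8](C(F)(F)F)=[CH:1][C@H:6]1[CH:3]=[C:7]2c1ncco1`. The step drawn here, read from left to right, is a Diels-Alder reaction of a 2-pyrone with an alkyne.

What do you see in the pyrone, `O=c1[cH:6][cH:1][c:8](C(F)(F)F)[cH:9]o1`? It is a six-membered ring, and two of its carbons react, C9 and C6. C9 carries one hydrogen and is bonded to the ring oxygen; its neighbour C8 bears the trifluoromethyl group. C6 carries one hydrogen and is bonded to the ring carbonyl carbon; its neighbour C1 carries one hydrogen. What about the partner, `[CH:3]#[C:7]c1ncco1`? It is an alkyne with two different ends: C7 bears an oxazole ring, attached through the ring carbon between that ring's oxygen and nitrogen, and C3 carries one hydrogen.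

Which atoms meet? C6 bonds to C3 and C9 bonds to C7, so you can write down two new bonds, C6-C3 and C9-C7. Which bonds are gone? None is drawn as broken. Among the bonds that stay, C3-C7, triple in the alkyne, drops to a double bond. C8-C9 and C6-C1 each drop to a single bond, and C1-C8 rises to a double bond.

The product, `O=C1O[C@H:9]2[C:7](c3ncco3)=[CH:3][C@@H:6]1[CH:1]=[C:8]2C(F)(F)F`, is a bridged bicyclic lactone. C9 and C6 are its bridgeheads, joined by three bridges of two atoms each: the ring oxygen with the carbonyl carbon, C8 with C1, and C7 with C3. The trifluoromethyl group on C8 and the oxazole ring on C7 stand on the two carbons bonded to C9.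

Both levels are run on one set of geometries, from B3LYP-D3(BJ)/def2-SVP; by reaction energy is meant the difference between the separate, relaxed molecules of the two sides; the comparison is of electronic energies in the gas phase. At B3LYP/def2-SVP this step's reaction energy is -36.4 kcal/mol; at B3LYP-D3(BJ)/def2-SVP it is -44.7 kcal/mol: a shift of -8.3 kcal/mol. Over 389 counted steps of this class, the median shift is -9.0 kcal/mol and eight of ten fall between -10.6 kcal/mol and -7.8 kcal/mol; this step is among those counted and lies inside that span. On a further step of the class, the estimate of the reaction energy at B3LYP-D3(BJ)/def2-SVP is the value at B3LYP/def2-SVP less 9.0 kcal/mol, with a margin of 1.6 kcal/mol, that span's farthest reach from its median; what the margin covers is the shift's spread among the counted steps, not the error of either level. This step by the rule: -36.4 kcal/mol less 9.0 kcal/mol comes to -45.4 kcal/mol, where B3LYP-D3(BJ)/def2-SVP gives -44.7 kcal/mol, a gap of 0.7 kcal/mol, inside the margin.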